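`CC(=O)[CH:9]=[N+:6]=[N-:1].Cc1ccc(C[C:5]#[CH:2])cc1`

Right, class, look at the five atoms that close into a ring here: C9, N6 and N1 from the diazo compound, C5 and C2 from the alkyne. Here is the step as drawn, with those atoms labelled: `CC(=O)[CH:9]=[N+:6]=[N-:1].Cc1ccc(C[C:5]#[CH:2])cc1>>CC(=O)[C@H:9]1[N:6]=[N:1][C:5](Cc2ccc(C)cc2)=[CH:2]1`.

As drawn, from left to right, this step is a 1,3-dipolar cycloaddition of a diazo compound to an alkyne.

Read the left-hand side with me. In the diazo compound, C9 carries a hydrogen and the acetyl group, and a double bond joins it to N6. N6 bears the formal plus charge and N1 the formal minus charge. In the alkyne, C2 is the terminal carbon with its hydrogen, and C5 carries the methylene group that leads to the methyl-substituted benzene ring. C2-C5 is the triple bond.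

Now the right-hand side. You can see that two bonds form, C9-C2 and N1-C5. C9-N6 drops to a single bond, and C2-C5 is drawn as a double bond. N6-N1 is drawn double on both sides, and the two formal charges are gone. The new ring has five atoms, and the acetyl group stays on C9.

You need two conventions from here on. The first: unless the sentence names something else, read every energy as electronic energy at B3LYP-D3(BJ)/def2-SVP in the gas phase and every barrier as measured from the complex of the two partners. The second: bond orders are Wiberg bond orders in the IAO basis and charges are IAO charges.

Now walk along the path, and keep your eye on two pairs of atoms, C9 with C2 and N1 with C5. Once 24% of the stretch of the path in which the bonds change lies behind, the electronic energy at B3LYP-D3(BJ)/def2-SVP in the gas phase has come to 20.6 kcal/mol above the complex of the two partners; C9-C2 measures 2.30 Å (bond order 0.22), N1-C5 measures 2.34 Å (0.19).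

Where does the transition state lie? The transition state comes at 32% of the stretch of the path in which the bonds change. The reacting atoms form a ring of five atoms there, and the shape is s-trans: the oxygen of the carbonyl group on C9 stands on the side of its bond to C9 away from the double bond C9-N6.

How high does it stand? The calculation gives a 21.7 kcal/mol barrier at B3LYP-D3(BJ)/def2-SVP in the gas phase, in electronic energy, above the complex of the two partners. Beside it stands a 23.9 kcal/mol barrier at ωB97M-V/def2-TZVP//B3LYP-D3(BJ)/def2-SVP in the gas phase, in electronic energy, above the complex of the two partners.

Is this transition state early or late? Early or late is judged here by the bond orders: on average the two forming bonds have come 28% of their way at the transition state (early under 40%, late over 60%), which makes it early; the place on the way, in per cent of the stretch, is a second measure. The path has a single stage.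

Go on along the path now, and look again at C9-C2 and N1-C5. Once 76% of the stretch of the path in which the bonds change lies behind, the electronic energy at B3LYP-D3(BJ)/def2-SVP in the gas phase has come to 10.7 kcal/mol below the complex of the two partners; C9-C2 measures 1.69 Å (bond order 0.89), N1-C5 measures 1.84 Å (0.78). From the point at 76% of that stretch the energy has 29.5 kcal/mol yet to fall to the minimum at the product end of the path. The step has a -40.2 kcal/mol reaction energy at B3LYP-D3(BJ)/def2-SVP in the gas phase, in electronic energy, between the minima at the two ends of the path.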